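Let us start with what is drawn. The three-atom partner `[CH:1]#[N+:3][NH-:4]` has a hydrogen on C1, a formally positive N3 in the middle, and a formally negative N4 that carries one hydrogen. The alkene `CC/[CH:9]=[CH:5]/C` has a methyl group on C5 and an ethyl group on C9, on opposite sides of the double bond. In the product `CC[C@H:9]1[NH:4][N:3]=[CH:1][C@@H:5]1C` C1-C5 forms and N4-C9 forms, so a ring closes. At the saddle point the reacting atoms make a ring of five.

What would we say with the structures alone? The forecaster reasoned that an unsubstituted dipole of this kind would sit high in energy. It argued that two new single bonds would replace one pi bond of the alkene and one of the dipole, and that the charge separation would be quenched. The forecaster therefore expected a strong release of energy. For the climb, the forecaster thought the dipole would be very reactive toward a simple alkene. It reasoned that the two alkyl groups would make the alkene a somewhat readier partner, but that they would also get in the way at both new bonds. The forecaster judged that these two effects would roughly cancel.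

Now we need a convention: energies are given in electronic energy at ωB97M-V/def2-TZVP//B3LYP-D3(BJ)/def2-SVP in the gas phase, unless something else is named, and a barrier is counted from the separated molecules. For our saddle point the calculation gives a 9.7 kcal/mol barrier in electronic energy above the separated molecules at ωB97M-V/def2-TZVP//B3LYP-D3(BJ)/def2-SVP in the gas phase. On that climb, the blind forecast of 9.0 kcal/mol for the barrier in electronic energy above the separated molecules at ωB97M-V/def2-TZVP//B3LYP-D3(BJ)/def2-SVP in the gas phase came out 0.7 kcal/mol too low, which counts as a hit. Across the whole step we have a -68.2 kcal/mol reaction energy in electronic energy between the separate, relaxed molecules of the two sides at ωB97M-V/def2-TZVP//B3LYP-D3(BJ)/def2-SVP in the gas phase. The blind forecast of -52.0 kcal/mol for the reaction energy in electronic energy between the separate, relaxed molecules of the two sides at ωB97M-V/def2-TZVP//B3LYP-D3(BJ)/def2-SVP in the gas phase came out 16.2 kcal/mol too high.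

Which zero do we count from? The two partners can meet in a complex on the way, and from there the same saddle point stands at a 13.6 kcal/mol barrier in electronic energy above the complex of the two partners at ωB97M-V/def2-TZVP//B3LYP-D3(BJ)/def2-SVP in the gas phase. At the level of the geometries, counted from the complex of the two partners the barrier in electronic energy at B3LYP-D3(BJ)/def2-SVP in the gas phase is 5.3 kcal/mol higher than counted from the separated molecules. One caution: in a basis of this size each partner borrows the other's basis functions once the two are close, which lowers the complex and the transition state by a few kcal/mol against the separated molecules (basis-set superposition).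

Then we change the level and leave the geometries alone: keeping the structures of the saddle point and of the minima on both sides as B3LYP-D3(BJ)/def2-SVP gave them, the barrier in electronic energy above the separated molecules in the gas phase is 6.3 kcal/mol at B3LYP-D3(BJ)/def2-SVP, 8.5 kcal/mol at B3LYP-D3(BJ)/def2-TZVP, 7.8 kcal/mol at M06-2X/6-31G(d), 11.0 kcal/mol at M06-2X/def2-TZVP and 9.7 kcal/mol at ωB97M-V/def2-TZVP. Set against the geometry's own level, in electronic energy in the gas phase, the change from B3LYP-D3(BJ)/def2-SVP to B3LYP-D3(BJ)/def2-TZVP//B3LYP-D3(BJ)/def2-SVP raises the barrier, counted from the separated molecules, by 2.1 kcal/mol. With the other functional, in electronic energy in the gas phase, the change from B3LYP-D3(BJ)/def2-SVP to M06-2X/6-31G(d)//B3LYP-D3(BJ)/def2-SVP raises the barrier, counted from the separated molecules, by 1.5 kcal/mol. And finally, in electronic energy in the gas phase, the change from B3LYP-D3(BJ)/def2-SVP to M06-2X/def2-TZVP//B3LYP-D3(BJ)/def2-SVP raises the barrier, counted from the separated molecules, by 4.7 kcal/mol.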